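Here is the drawing: `n1cc(cc(-c2o[c:8]([nH:6]n2)=[O:1])c1)-c1cnc2c(c1-n1ccc(n1)C(F)(F)F)cc([nH]2)C(=O)NCC.[OH2:9]>>[OH:1][c:8]1[n:6]nc(o1)-c1cncc(c1)-c1c(c2c(nc1)[nH]c(C(NCC)=O)c2)-n1nc(C(F)(F)F)cc1.[OH2:9]`.

The forecaster pictured one water molecule bridging N6 and O1. It reasoned that the two protons would shift in one concerted event.

In kind, the step is a proton shift from a nitrogen to the oxygen of the carbonyl group beside it, with water carrying the proton.

I read the drawing before anything else. The substrate carries a five-membered ring with two adjacent nitrogens and one oxygen. Separately, I note the atoms that react. O1 is the carbonyl oxygen on C8, and N6 bears H6. The water gives H9 to O1 and takes H6 from N6. O1-H9 forms and H6-O9 forms. N6-H6 breaks and H9-O9 breaks. The trifluoromethyl group and the ethylamide group stay as drawn on both sides. That is the bookkeeping, and I commit to it.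

Now the forecaster's reasoning, step by step. The forecaster expected only a mild pull from the distant groups. The forecaster argued that N6 should carry an acidic hydrogen. It thought that O1 should be a fairly weak base. It concluded that the two transfers should be close to synchronous. The forecaster reasoned that the strong carbonyl of the reactant should make the step uphill. It inferred that the transition state should lie somewhat late. The forecaster judged that a bridge of one water should be tight. It argued that two protons moving in the gas phase should get no help with charge. It expected the loss of zero-point energy in the stretching modes to lower the barrier slightly. The forecaster concluded with one figure for the barrier. The forecaster expected H9 to be almost shared between O9 and O1 at the transition state. It reasoned that late character should leave H9 slightly nearer O9, but that reasoning is backwards: H9 starts on O9, so late character would put it nearer O1.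

Now the calculation.

The neural network potential OrbMol v2 produced structures and energies. The potential was fitted to ωB97M-V/def2-TZVPD. Each electronic energy carries a correction from a small network trained on related steps at the potential's target DFT level. Gas-phase free energy (low modes treated after Grimme, 1 atm and 298 K) is meant, counted from the two partners' complex.

I begin with the whole step. It comes to an 11.4 kcal/mol reaction energy, from one end of the path to the other, with the products together as one complex.

Then I ask how high the climb is. The calculation reports a barrier of 20.9 kcal/mol. The blind guess of 23.0 kcal/mol for the barrier lay 2.1 kcal/mol too high. Only one starting conformer and arrangement of the partners was followed.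

I write that down and go to the atoms. H6 is my next question. On the nitrogen side I read N6-H6 measuring 1.01 Å at the path's start and N6-H6 measuring 1.40 Å in the transition structure. On the oxygen side the optimised structures have H6-O9 of length 1.13 Å at the transition state and H6-O9 measuring 0.98 Å at the product end of the path.

Lengths alone leave me short of a full picture, so I want bond orders as well. Wiberg bond orders were taken from GFN2-xTB. For H6 I note N6-H6 with a bond order of 0.28 at the transition state beside H6-O9 with a bond order of 0.58. For H9 I note O1-H9 with a bond order of 0.29 beside H9-O9 with a bond order of 0.54. By these bond orders H6 is further along than H9, so the two transfers are less synchronous than the forecaster expected. Around C8 the computation returns N6-C8 with a bond order of 1.38 and C8-O1 with a bond order of 1.38.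

One proton remains. Next, the water's side of H9: the computed structures give H9-O9 of length 0.97 Å at the start of the path and H9-O9 measuring 1.13 Å at the saddle. The guess of 1.20 Å for H9-O9 turned out 0.07 Å too long.

Across at the carbonyl, I write down O1-H9 measuring 0.99 Å at the product end and O1-H9 measuring 1.34 Å at the saddle point. The guess of 1.23 Å for O1-H9 proved 0.11 Å too short. Thermal terms stem from the potential without the correction.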